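`C=[C:7](/[N:5]=[N:4]/C)[OH:8]`

What does a hydroxyl group have to do to move from C7 to N4? The forecaster thought first of a shift of that group across the chain of C7, N5 and N4, with the oxygen bridging both ends at the saddle point. The drawn structures say as much as this: in `C=[C:7](/[N:5]=[N:4]/C)[OH:8]` the oxygen O8 sits on C7, and in `C=[C:7]=[N:5][N:4](C)[OH:8]` it sits on N4. C7-O8 breaks and O8-N4 forms. N5-N4 drops to a single bond, and C7-N5 rises to a double bond. The reacting atoms C7, N5, N4 and O8 close a ring of four atoms at the transition state.

How costly should that be? The forecaster reasoned that the oxygen would have to keep two partial bonds at sharp angles while the pi system is rearranged. It reasoned that the lone pairs on O8 and N4 might take part and so keep the barrier from being extreme. The forecaster argued that a strong bond to carbon would be traded for a weak bond to nitrogen, and that the transition state should therefore look like the product. On the lengths, it expected the bond to carbon to be well stretched, and it expected the bond to nitrogen to be fairly well developed.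

What has to be known before any of this can be weighed? The geometry comes before the energy. A stretch needs a starting length, and the optimised structure has C7-O8 measuring 1.35 Å at the reactant end of the path. At the saddle point the same bond appears as C7-O8 measuring 1.76 Å at the transition state. On this distance, the forecast of 1.98 Å for C7-O8 came out 0.22 Å too long.

Where does the other bond have to arrive? Its end point is O8-N4 measuring 1.42 Å at the product end of the path. On the way there the calculation finds O8-N4 measuring 1.77 Å at the transition state. The forecast of 1.78 Å for O8-N4 came out 0.01 Å too long, which counts as a hit.

Lengths alone do not say how much bonding is present, and that calls for a definition: charges are IAO charges and bond orders are Wiberg bond orders in the IAO basis, at B3LYP-D3(BJ)/def2-SVP. With it, the ring holds O8-N4 with a bond order of 0.63 at the transition state and C7-O8 with a bond order of 0.53. The two bonds of the chain that only change their order stand as N5-N4 with a bond order of 1.20 and C7-N5 with a bond order of 1.53. How far along is that? For the new bond, O8-N4 has made 66% of its change in bond order, and for the old one, C7-O8 has made 52% of its change in bond order. Over both, the two forming and breaking bonds have made 59% of their change in bond order on average. The computed path adds a synchronicity of 0.88 at the transition state, and the path runs in one stage. As to where the saddle point lies, the blind forecast that the transition state would be late does not hold: this is a central transition state.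

Does charge move with the oxygen? The reactant end has O8 with a charge of -0.45 e at the reactant end of the path, and the saddle point has O8 with a charge of -0.44 e at the transition state. The nitrogen that receives it goes from N4 with a charge of -0.12 e at the reactant end of the path to N4 with a charge of 0.04 e at the transition state.

What remains is the height, and a height needs a convention: barriers are counted from the minimum at the reactant end of the path; unless something else is named they are given in electronic energy, in the gas phase, at M06-2X/def2-TZVP//B3LYP-D3(BJ)/def2-SVP. Between the two ends, the computation yields a reaction energy of 39.6 kcal/mol in electronic energy between the minima at the two ends of the path at M06-2X/def2-TZVP//B3LYP-D3(BJ)/def2-SVP in the gas phase. The climb to the ring of four atoms comes out as a 94.1 kcal/mol barrier in electronic energy above the minimum at the reactant end of the path at M06-2X/def2-TZVP//B3LYP-D3(BJ)/def2-SVP in the gas phase. The blind forecast of 52.0 kcal/mol for the barrier in electronic energy above the minimum at the reactant end of the path at M06-2X/def2-TZVP//B3LYP-D3(BJ)/def2-SVP in the gas phase came out 42.1 kcal/mol too low.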